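`C[C@@H:4]1[CH2:2][C:8](CC#N)=[N:5]1>>C/[CH:4]=[N:5]/[C:8](CC#N)=[CH2:2]`

`C[C@H:4]1[CH2:2][C:8](C2CC2)=[N:5]1>>C/[CH:4]=[N:5]/[C:8](C1CC1)=[CH2:2]`

Taken from left to right as drawn, each of the two reactions is a four-electron ring opening of a 1-azetine.

One group separates the two reactions: C8 carries a cyanomethyl group in the cyanomethyl member and a cyclopropyl group in the cyclopropyl member. The left-hand side of each reaction is a four-membered ring holding one nitrogen atom and three carbon atoms. The right-hand side of each is an open chain. In both members C2-C4 breaks, and the ring is gone. C2-C8 rises to a double bond, with C2 as a methylene end; N5-C4 rises to a double bond; C8-N5 drops to a single bond. On each side of both reactions the changed group stands on C8, an atom whose bonds change: as a substituent on a ring atom on the left-hand side, and on the right-hand side on the chain atom joined to C2 and N5.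

A difference of 1.0 kcal/mol or less is too close to call; above that, the lower reaction energy is the more negative or less positive one; reactants and products keep the structures optimised at B3LYP-D3(BJ)/def2-SVP, at whichever level their energy is computed; both reaction energies are defined alike: the difference between the reactant and the product, each at its lowest located minimum, with the left-hand side subtracted; the four reaction energies are electronic energies, computed for the gas phase.

For the reaction energy at M06-2X/def2-TZVP the calculation returns -5.5 kcal/mol for the cyanomethyl member and -3.7 kcal/mol for the cyclopropyl member; the cyanomethyl member's reaction energy is the lower of the two, by 1.8 kcal/mol.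

At ωB97M-V/def2-TZVP the reaction energy of the cyanomethyl member is -3.7 kcal/mol and that of the cyclopropyl member -2.0 kcal/mol: a difference of 1.7 kcal/mol, and the cyanomethyl member lies lower.

The cyclopropyl member's reaction energy less the cyanomethyl member's equals the energy of an exchange on paper, in which the cyclopropyl member's reaction runs forwards and the cyanomethyl member's backwards.

On going from M06-2X/def2-TZVP to ωB97M-V/def2-TZVP the reaction energy of the cyanomethyl member shifts by +1.8 kcal/mol, the one of the cyclopropyl member by +1.7 kcal/mol: the difference goes from +1.8 kcal/mol to +1.7 kcal/mol, a change of 0.1 kcal/mol.

For 399 counted pairs from 336 reactions of the class, by size, reaction energies shift by 2.1 kcal/mol in the median and differences change by 0.2 kcal/mol; eight in ten differences change by no more than 0.6 kcal/mol; 296 pairs can be ranked at M06-2X/def2-TZVP, and at ωB97M-V/def2-TZVP the ranking is unchanged in 273, reversed in none and lost, as too close, in 23; the pairs counted for the class include this pair.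

In the case of one more pair from this class, the difference at M06-2X/def2-TZVP serves as the estimate at ωB97M-V/def2-TZVP, to within 0.6 kcal/mol eight times out of ten; of the 296 ranked pairs the ranking survives in 273; for a single reaction energy the median shift is 2.1 kcal/mol: at least twice a difference's 0.2 kcal/mol; the 0.6 kcal/mol reflects how the differences scatter, not how accurate either level is.

The rule, applied to this pair, misses by 0.1 kcal/mol, within the 0.6 kcal/mol allowed; the cyanomethyl member stays the lower member, at M06-2X/def2-TZVP and at ωB97M-V/def2-TZVP.

How often such an estimate holds was counted on some computed cases of the class; for further cases it may hold less often.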